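`c1ccc([N-:4][N+:5]#[CH:9])cc1.C[C:3]#[C:7]C(F)F`

Of the atoms that react, N4 carries a phenyl ring and C9 a hydrogen, while C3 carries a methyl group and C7 a difluoromethyl group: `c1ccc([N-:4][N+:5]#[CH:9])cc1.C[C:3]#[C:7]C(F)F>>C[c:3]1[n:4](-c2ccccc2)[n:5][cH:9][c:7]1C(F)F`. As drawn, from left to right, this step is a 1,3-dipolar cycloaddition of a nitrile imine to an alkyne. The nitrile imine `[CH:9]#[N+:5][N-:4]c1ccccc1` is built on an open chain of three atoms. C9 is joined by a triple bond to N5, which bears the formal positive charge, and N5 is joined by a single bond to N4, which bears the formal negative charge. The alkyne `C[C:3]#[C:7]C(F)F` has its triple bond between C3 and C7, and the groups at these two carbons differ. The two ends of the chain in the nitrile imine, C9 and N4, are the atoms that meet the two alkyne carbons. Two bonds form: C9-C7 joins the carbon bearing the hydrogen to the carbon bearing the difluoromethyl group, and N4-C3 joins the nitrogen bearing the phenyl ring to the carbon bearing the methyl group. These two new bonds close a five-membered ring of C3, N4, N5, C9 and C7 in the product `C[c:3]1[c:7](C(F)F)[cH:9][n:5][n:4]1-c1ccccc1`, which is drawn with no formal charges. C9-N5 and C7-C3, each drawn as a triple bond in the reactants, are double bonds of that ring as drawn. The geometries come from B3LYP-D3(BJ)/def2-SVP; the barriers, electronic energies in the gas phase, count from the complex of the two partners. Between M06-2X/def2-TZVP and ωB97M-V/def2-TZVP this step's barrier moves by -1.2 kcal/mol: from 11.7 kcal/mol to 10.5 kcal/mol. Computed alike, 121 steps of its class show a median move of -1.3 kcal/mol; eight of ten of those steps lie between -1.9 kcal/mol and -0.9 kcal/mol: this step lies inside that span. Take the barrier at M06-2X/def2-TZVP of a next step computed alike and add the median of its class; the barrier at ωB97M-V/def2-TZVP should lie within 0.6 kcal/mol of that: eight of ten or more of the counted steps lay inside. Before anything is added, this step's two barriers stand 1.2 kcal/mol apart; the class's median added gives a sum of 10.4 kcal/mol, 0.1 kcal/mol away: within the allowance. This step belongs to the 121 steps counted.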